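A: Start with what is drawn. The reactant is `CCN[C:2]1(C)[NH:4][NH:1]1`. It holds a ring of three atoms, made of C2, N1 and N4. Each of the two nitrogens carries one hydrogen, and they are bonded to each other. C2 carries a methyl group and an ethylamino group.

B: And the product?

A: It is `[H]/[N:4]=[NH+:1]\[C-:2](C)NCC`, an open chain. C2-N4 breaks. No new bond is made. As drawn, N1 bears a positive formal charge and C2 a negative one, and N4 is doubly bonded to N1.

B: What would somebody expect who sees only these drawings?

A: The forecaster reasoned that the amino nitrogen on C2 would feed its lone pair toward the positive centre emerging in the open form. It reasoned that the methyl group would help in the same direction. The forecaster thought this should bring down the cost of opening the ring. It also thought that separating charge with no medium around would be penalised.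

B: So where would the saddle point sit?

A: The forecaster assumed that the open form would lie above the ring in energy, so the transition state should look like the open form. The ring bond was expected to be largely gone there, and the bond between the nitrogens was expected to be shortening already.

B: And the course of the path?

A: The forecaster pictured a single bond stretch with charge flow and rehybridisation alongside. It expected nothing that would split into separate events.

B: Then let us walk along the path. We need conventions.

A: For the energies, what follows is electronic energy at B3LYP-D3(BJ)/def2-SVP in the gas phase wherever nothing else is named, with each barrier counted from the minimum at the reactant end of the path. For the bonds, bond orders are Wiberg bond orders in the IAO basis.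

B: The bond to watch is the one inside the ring that opens. Where does it stand at a point near the reactant end?

A: In the calculation, 24% into the stretch of the path in which the bonds change, the electronic energy at B3LYP-D3(BJ)/def2-SVP in the gas phase stands at 14.5 kcal/mol above the minimum at the reactant end of the path; C2-N4 is 1.69 Å long (bond order 0.80).

B: Now go on to the top of the profile and look at the same pair of atoms there.

A: At that place, 104% into that stretch the energy stands at 34.2 kcal/mol; C2-N4 is 2.17 Å long (bond order 0.37).

B: How high is the top, then?

A: The path's own level yields a barrier in electronic energy above the minimum at the reactant end of the path at B3LYP-D3(BJ)/def2-SVP in the gas phase that comes to 34.2 kcal/mol. A single-point energy on the same geometries gives a barrier in electronic energy above the minimum at the reactant end of the path at ωB97M-V/def2-TZVP//B3LYP-D3(BJ)/def2-SVP in the gas phase that comes to 39.0 kcal/mol.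

B: What of the height that was named in advance?

A: On the height, the blind forecast of 32.0 kcal/mol for the barrier in electronic energy above the minimum at the reactant end of the path at B3LYP-D3(BJ)/def2-SVP in the gas phase came out 2.2 kcal/mol too low.

B: And the place of the saddle point?

A: The blind forecast that the transition state would be late holds: judged by how far the bond changes have come, the transition state is late.

B: That leaves the course of the path.

A: As to its shape, the forecast that the path would run in one stage holds: the path runs in one stage.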